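`CC[N:4]=[N+:7]=[N-:8].N#C[C:3]#[C:5]C#N>>CC[n:4]1[n:7][n:8][c:5](C#N)[c:3]1C#N`

`CC(C)(C)[N:4]=[N+:7]=[N-:8].N#C[C:3]#[C:5]C#N>>CC(C)(C)[n:4]1[n:7][n:8][c:5](C#N)[c:3]1C#N`

The two reactions drawn here belong to one class: read from left to right, each is a 1,3-dipolar cycloaddition of an azide to an alkyne.

The single change between the two structures is the group on N4: an ethyl group in the ethyl member, a tert-butyl group in the tert-butyl member. N4 is an atom that gains a bond, so the varied group sits directly on a reacting atom. The rest of the two drawings is identical. Each azide is a chain of three nitrogen atoms, N4, N7 and N8, with the alkyl group on N4 and with N8 at the free end; N7 carries the formal positive charge and N8 the formal negative charge. The partner in both members is dicyanoacetylene, in which C3 and C5 are joined by a triple bond and each of these two carbons bears one cyano group. Two bonds form in both members, N4-C3 and N8-C5, and no bond is drawn as breaking. Each product contains a five-membered triazole ring. Its atoms run N4, N7, N8, C5, C3 and back to N4. The alkyl group stays on N4, and a cyano group stays on each of C3 and C5.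

The geometries come from B3LYP-D3(BJ)/def2-SVP for both levels; a barrier means, for both members, the height above the separated molecules; the barriers are given in electronic energy, in the gas phase; at 1.0 kcal/mol or less a gap counts as too close to call. The ethyl member comes to a barrier of 9.6 kcal/mol at B3LYP-D3(BJ)/def2-SVP, the tert-butyl member to one of 11.1 kcal/mol; the gap is 1.5 kcal/mol, and the lower barrier is the ethyl member's. At B3LYP-D3(BJ)/def2-TZVP the calculation gives 12.7 kcal/mol for the ethyl member and 14.2 kcal/mol for the tert-butyl member; between the two lies a gap of 1.5 kcal/mol, the ethyl member being the lower. The ethyl member's barrier moves by +3.1 kcal/mol from B3LYP-D3(BJ)/def2-SVP to B3LYP-D3(BJ)/def2-TZVP, the tert-butyl member's by +3.1 kcal/mol; the gap, the tert-butyl member's barrier less the ethyl member's, stays at +1.5 kcal/mol: unchanged to the tenth. Taking the counted pairs of the class together, 697 pairs of 504 reactions, by size, the median move is 3.9 kcal/mol for a barrier and 0.3 kcal/mol for a gap, and eight gaps of ten move by 0.7 kcal/mol or less; taken over the 370 pairs whose gap is called at B3LYP-D3(BJ)/def2-SVP: the same order at B3LYP-D3(BJ)/def2-TZVP in 296, the other order in 1, too close to call in 73; this pair is one of those counted. With a further pair of the class in view, what the gap is at B3LYP-D3(BJ)/def2-SVP serves as the estimate at B3LYP-D3(BJ)/def2-TZVP, and eight of ten stay within 0.7 kcal/mol of that; a barrier by itself moves by 3.9 kcal/mol in the median, at least twice as far as a gap (0.3 kcal/mol); these numbers leave aside how near either level comes to the truth. Worked on this pair: a move of 0.0 kcal/mol, within the allowance of 0.7 kcal/mol; the ethyl member has the lower barrier at B3LYP-D3(BJ)/def2-SVP and at B3LYP-D3(BJ)/def2-TZVP alike: the order holds.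

How often such an estimate holds was counted on some computed cases of the class; for further cases it may hold less often.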